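How much of the new ring exists at the saddle point of this step? Start with the drawing: `C[C:9]#[N+:4][CH-:1]/[C:5](C)=[N:2]/C(F)F>>C[c:9]1[n:4][cH:1][c:5](C)[n:2]1C(F)F`. As drawn, from left to right, this step is a ring closure of a C-imidoyl nitrile ylide to an imidazole.

Reading the left side atom by atom: C9 carries a methyl group and has a triple bond to N4, which bears the formal plus charge. N4 is joined to C1, the CH carbon with the formal minus charge. C1 is joined to C5, which carries the second methyl group and has a double bond to N2, and N2 carries the difluoromethyl group. On the right, these same five atoms make a five-membered ring. One bond has to form for that: C9-N2 closes the ring, and no bond breaks as drawn. In a Kekulé drawing of the ring, C9-N4 drops from a triple to a double bond, C1-C5 rises to a double bond and C5-N2 drops to a single bond.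

Open questions for later me: how close are C9 and N2 at the saddle point, what has happened to the bonds along the chain by then, and does charge move on either atom of the new bond? Then the energies: how high is the climb, and where does the step end?

By bond order is meant the Wiberg bond order in the IAO basis, by charge the IAO charge, at B3LYP-D3(BJ)/def2-SVP. Geometry comes first. The saddle point shows C9-N2 at 2.62 Å at the transition state, and the finished ring has C9-N2 at 1.39 Å at the product end of the path. For the new bond, the calculation finds a C9-N2 bond order of 0.16 at the transition state, and C9-N2 stands at 7% of its change in bond order. Now the bonds of the chain at that same point: the optimised structure has a C1-C5 bond order of 1.25, a C9-N4 bond order of 2.22 and a C5-N2 bond order of 1.56. This is an early transition state.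

What about charge on the two atoms that meet? C9 goes from 0.09 e on C9 at the reactant end of the path to 0.16 e on C9 at the transition state. N2 goes from -0.42 e on N2 at the reactant end of the path to -0.43 e on N2 at the transition state.

On to energies. Unless something else is named, an energy here is an electronic energy at ωB97M-V/def2-TZVP on geometries from B3LYP-D3(BJ)/def2-SVP in the gas phase, and a barrier is counted from the minimum at the reactant end of the path. How high is the saddle point, and how does the answer vary with the functional? In the calculation, keeping the structures of the saddle point and of the minima on both sides as B3LYP-D3(BJ)/def2-SVP gave them, the barrier in electronic energy above the minimum at the reactant end of the path in the gas phase is 1.1 kcal/mol at B3LYP-D3(BJ)/def2-SVP, 1.3 kcal/mol at M06-2X/6-311+G(d,p), 1.4 kcal/mol at M06-2X/6-31G(d), 1.2 kcal/mol at PBE0-D3(BJ)/def2-TZVP and 0.4 kcal/mol at ωB97M-V/def2-TZVP.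

What does a continuum solvent model do to this barrier? Here, going from the gas phase to a conductor-like polarizable continuum model of acetonitrile at B3LYP-D3(BJ)/def2-SVP, in electronic energy, raises the barrier, counted from the reactant at its lowest located minimum, by 1.9 kcal/mol. The second model of the same solvent is close at hand: going from the gas phase to the SMD (solvation model based on density) continuum model of acetonitrile at B3LYP-D3(BJ)/def2-SVP, in electronic energy, raises the barrier, counted from the reactant at its lowest located minimum, by 2.1 kcal/mol. And for the other solvent, going from the gas phase to the SMD (solvation model based on density) continuum model of toluene at B3LYP-D3(BJ)/def2-SVP, in electronic energy, moves the barrier, counted from the reactant at its lowest located minimum, by 1.0 kcal/mol, which counts as about the same.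

Last question, where the step ends: the closed ring comes out at a reaction energy of -61.6 kcal/mol in electronic energy between the minima at the two ends of the path at ωB97M-V/def2-TZVP//B3LYP-D3(BJ)/def2-SVP in the gas phase.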